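What could the forecaster see, and what not? It had the two drawn structures, `C=[C:4](C/[C:2](N)=[CH:3]\N)[CH2:1]O` and `C=[C:4]1C[C:2]1(N)[CH:3](N)[CH2:1]O`, the list of bonds that change, and the method. It had no energy, no distance, no bond order.

The drawings themselves say this much. In the reactant C4 carries a terminal methylene group and the hydroxymethyl carbon C1, and a methylene bridge joins C4 to C2. C2 and C3 share a double bond and each bears an amino group. In the product C2-C4 is a new bond, so a three-membered ring closes. C1-C4 breaks, C1-C3 forms, and C2-C3 drops to a single bond. The four reacting atoms make a ring of four at the transition state.

What has to be guessed from that? The forecaster reasoned that the hydroxymethyl carbon would bridge its old and its new partner at the saddle point. It thought that a saturated alkyl carbon would fill such a bridging position poorly, so the barrier should be high. The forecaster pictured the breaking bond as stretched beyond bonding distance, and it expected the forming bond to C3 to be somewhat longer than that. The forecaster judged the product to be costly in energy and guessed a central transition state.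

Now the geometry. Where does C1 stand between its two partners? The calculation gives 2.38 Å for C1-C3 and 1.51 Å for C2-C4 and 2.07 Å for C1-C4 at the transition state.

Distances alone do not say how far each bond has changed, and a measure must be named: by bond order is meant the Wiberg bond order in the IAO basis, by charge the IAO charge, at B3LYP-D3(BJ)/def2-SVP on the data set's geometries. On the ring closure and the arriving carbon: C2-C4 has made 86% of its change in bond order at the transition state, and C1-C3 has made 30% of its change in bond order. On the departing bond: C1-C4 has made 58% of its change in bond order. For the former double bond the calculation gives a C2-C3 bond order of 1.04. What do the three add to as a whole? In the calculation, the three forming and breaking bonds have made 58% of their change in bond order on average, and it gives a synchronicity of 0.76 at the transition state.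

How high is all this? A convention is needed before any energy: the level is B3LYP-D3/TZVP in the gas phase and the energies are given in electronic energy, unless something else is named; a barrier is counted from the reactant as the data set optimised it on its own. The energies are the RGD1 data set's own, at B3LYP-D3/TZVP; the set assigned the saddle point to this reaction with a trained classifier and reports no path followed from it at a DFT level; bond orders and charges are ours, at B3LYP-D3(BJ)/def2-SVP on the data set's geometries. The calculation gives a barrier of 105.5 kcal/mol in electronic energy at B3LYP-D3/TZVP in the gas phase (above the reactant as the data set optimised it on its own). For the two sides it gives a reaction energy of 26.9 kcal/mol in electronic energy at B3LYP-D3/TZVP in the gas phase (between the molecules of the two sides, each as the data set optimised it on its own). The way back has a reverse barrier of 78.6 kcal/mol in electronic energy at B3LYP-D3/TZVP in the gas phase (above the product as the data set optimised it on its own).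

That leaves the verdicts, item by item. On the position of the saddle point: the blind forecast that the transition state would be central holds: the saddle point is central. On the breaking bond: the blind forecast of 2.10 Å for C1-C4 at the transition state was 0.03 Å too long, which counts as a hit. On the forming bond to C3: the forecast of 2.20 Å for C1-C3 was 0.18 Å too short. On the barrier: the blind forecast of 50.0 kcal/mol for the barrier in electronic energy at B3LYP-D3/TZVP in the gas phase (above the reactant as the data set optimised it on its own) was 55.5 kcal/mol too low.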